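The forecaster could see the structures of one step, `c1c2c(=O)c(C(=O)O)cn(c2c(c(c1F)N([C:8](=[O:2])[O:6][C:4](C)(C)[CH3:5])C(C)C)F)CC>>c1(c2cc(c(c(F)c2n(CC)cc1C(O)=O)N([C:8]([OH:2])=[O:6])C(C)C)F)=O.C[C:4](C)=[CH2:5]`, along with the bonds that change, the level, the medium and what was asked. It could see no number of the calculation. As drawn, the step is a loss of isobutene from a tert-butyl carbamate.

In the reactant, C8 is bonded to the nitrogen, to O2 by a double bond and to O6 by a single bond. O6 carries C4, the tertiary carbon of a tert-butyl group. C5 is one of the methyl carbons of that group, and H5 sits on it. The nitrogen also bears an isopropyl group and a ring carbon, and the two ring carbons flanking that position carry fluorine. Between the drawn structures, O2-H5 forms, O6-C4 breaks and C5-H5 breaks. C8-O2 falls to a single bond, C8-O6 becomes a double bond and C4-C5 becomes double.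

The forecaster pictured a concerted and strongly asynchronous transition state. It reasoned that C4 could carry positive charge well. It expected O6-C4 to stretch ahead of the hydrogen transfer, and it pictured something like a tert-butyl cation paired with a carbamate anion. The forecaster argued that donation from the nitrogen into the carbonyl would make O2 more basic than an ester oxygen, and it expected this to help both the ionization and the proton capture. That should place the barrier below that of a simple tert-butyl ester. The forecaster thought the aryl ring would be electron-poor with its two fluorines and the quinolone system. It reasoned that a more electron-poor carbamate would be a better leaving group but a weaker base, and it expected these effects to cancel roughly. The forecaster concluded that charge separation in the gas phase would push the barrier up. It expected O6-C4 to be stretched past a normal single bond. It pictured H5 in transit between C5 and O2.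

Now the calculation. Behind geometries and energies stands OrbMol v2, which is a neural network potential. The potential imitates ωB97M-V/def2-TZVPD. A small network taught on like steps at the potential's target DFT level corrected each electronic energy. Counting starts at the starting minimum, with gas-phase free energy (298 K and 1 atm, low modes after Grimme). For this step the calculation shows a 35.6 kcal/mol barrier. The blind guess of 36.0 kcal/mol for the barrier proved 0.4 kcal/mol too high. The balance of the step is a reaction energy of 7.4 kcal/mol, from start to end of the path, where the products remain together as one complex. One initial conformer underlies the barrier.

Next comes the saddle point itself. Wiberg bond orders are those of GFN2-xTB. The three bonds that form or break show a bond order of 0.28 for O2-H5 in the transition state, a bond order of 0.22 for O6-C4 and a bond order of 0.54 for C5-H5. The bonds around them show a bond order of 1.34 for C8-O2, a bond order of 1.43 for C8-O6 and a bond order of 1.35 for C4-C5.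

The lengths complete the picture. The reactant has a C5-H5 length of 1.09 Å in the path's first minimum, and the computed saddle point shows a C5-H5 separation of 1.26 Å at the transition state. On the oxygen side of the hydrogen, the structures give O2-H5 of length 0.98 Å at the end of the path, set beside an O2-H5 length of 1.39 Å at the saddle. The guess of 1.33 Å for O2-H5 came out 0.06 Å too short. For the carbon-oxygen bond at the tertiary centre, the computed structures show O6-C4 of length 1.47 Å at the start of the path, set beside O6-C4 measuring 2.17 Å at the saddle point. The guess of 2.30 Å for O6-C4 came out 0.13 Å too long. Thermal terms come from the uncorrected potential.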